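In `C[C:4](C)=[N:7][C@H:6](O)[NH2:9]>>C[C:4](C)(/[N:7]=[CH:6]/O)[NH2:9]`, two methyl groups sit on C4, and a hydroxyl group, an amino group and one hydrogen sit on C6. What changes in this step is this: a carbon-nitrogen bond forms, a carbon-nitrogen bond breaks, a carbon-nitrogen single bond becomes a double bond and a carbon-nitrogen double bond becomes a single bond; the class of this step holds steps that start from one molecule, taken from a public data set and computed anew, that share one pattern of such changes with it. Membership goes by the changing bonds and by which of them share an atom, not by what else the molecule bears; the largest member has 10 non-hydrogen atoms.

What joins these two carbons in the reactant? One nitrogen, N7, stands between them, held to C4 by a double bond and to C6 by a single bond. The amino nitrogen is N9, and of these two carbons it is bound to C6 alone. C6 carries four different partners and is drawn as a stereocentre; C4 carries no hydrogen.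

Which bonds change, and between which atoms? C4-N9 forms and C6-N9 breaks. C4-N7 drops to a single bond, and C6-N7 rises to a double bond. These four bonds link C4, N7, C6 and N9, and at the saddle point the reacting atoms form a ring of four atoms.

What is new in the product? C4 now bears N9 beside its two methyl groups and N7, and C6 bears the hydroxyl group, one hydrogen and the double bond to N7. With the amino group on C4, the product has no stereocentre.

One level throughout, B3LYP-D3(BJ)/def2-SVP, gas phase, geometries and harmonic frequencies included; in this class one molecule passes through the saddle point; each barrier is taken from the minimum at the reactant end of the path. The zero-point energy is the vibrational energy left at absolute zero; the saddle point's share less the starting point's is added to the electronic barrier. A correction of -1.2 kcal/mol leads from this step's barrier of 53.7 kcal/mol in electronic energy to 52.5 kcal/mol with zero-point energy. Counted over 99 of the class's steps, the correction has a median of -1.6 kcal/mol; the middle four fifths reach from -2.5 kcal/mol to -0.8 kcal/mol; the step told here lies inside that range. To estimate a further step of this class, take 1.6 kcal/mol off its electronic barrier and expect to be within 0.9 kcal/mol, as for at least four in five counted steps. On this step the rule predicts 52.1 kcal/mol, the calculation finds 52.5 kcal/mol, 0.4 kcal/mol away, inside the margin.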